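At the reactant end of the path lie two separate structures, each with all its bonds as drawn. The step reads `[cH:4]1[cH:1][n:10][n:3][cH:7][n:2]1.C/[CH:5]=[CH:11]/C=O>>C[C@H:5]1[C@H:7]2[N:3]=[N:10][C@H:1]([CH:4]=[N:2]2)[C@@H:11]1C=O`. As drawn, from left to right, this step is a Diels-Alder reaction of an azine with an alkene.

The azine `[cH:4]1[cH:1][n:10][n:3][cH:7][n:2]1` is a six-membered ring of three carbons and three nitrogens. Going round it, the atoms run C4, C1, N10, N3, C7, N2, and each of the three ring carbons carries one hydrogen. N10 and N3 are neighbours, N2 stands alone between C7 and C4, and C1 and C7 stand opposite each other in the ring. The alkene `C/[CH:5]=[CH:11]/C=O` has its double bond between C5 and C11; C5 carries a methyl group and C11 a formyl group.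

The product `C[C@H:5]1[C@H:7]2[N:3]=[N:10][C@H:1]([CH:4]=[N:2]2)[C@@H:11]1C=O` holds every atom of both molecules. C1 is joined to C11 and C7 to C5, so two bonds form, C1-C11 and C7-C5. C1 and C7 thereby become bridgeheads, linked by three bridges of two atoms each: N10 and N3, C4 and N2, C11 and C5. Each of the four carbons C1, C7, C5 and C11 now holds one hydrogen and three heavier neighbours, and C7 is bonded to two nitrogens and to C5.

The other bonds can be read off the same drawing. C11-C5 drops to a single bond, and so do C1-N10, N3-C7, C4-C1 and C7-N2. N10-N3 rises to a double bond, and C4-N2 rises to a double bond. The methyl and formyl groups stay on their carbons.

Several questions stand open. How high is the barrier, and where along the path does the transition state lie? Do the two new bonds change together or one after the other? What energy separates the two ends of the path?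

The atoms to watch are the pairs that end up bonded, C1 with C11 and C7 with C5. The bond orders are of Wiberg's kind, in the IAO basis. Unless something else is named, an energy here is an electronic energy at B3LYP-D3(BJ)/def2-SVP in the gas phase, and a barrier is counted from the complex of the two partners. In the calculation, 23% into the stretch of the path in which the bonds change, the electronic energy at B3LYP-D3(BJ)/def2-SVP in the gas phase stands at 17.9 kcal/mol above the complex of the two partners; C1-C11 is 2.45 Å long (bond order 0.11), C7-C5 is 2.39 Å long (0.13).

The next place to look is the saddle point between the two ends. The transition state comes at 55% of the stretch of the path in which the bonds change, and judged by how far the bond changes have come, the transition state is central. The calculation assigns this saddle point a barrier of 25.7 kcal/mol in electronic energy above the complex of the two partners at B3LYP-D3(BJ)/def2-SVP in the gas phase, and, beside it, a barrier of 27.0 kcal/mol in electronic energy above the complex of the two partners at ωB97M-V/def2-TZVP//B3LYP-D3(BJ)/def2-SVP in the gas phase.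

Now the two new bonds are taken one by one. C1-C11 reaches half of its change at 61% of the stretch of the path in which the bonds change, and C7-C5 reaches half of its change at 56% of that stretch. Along the path the bonds change in one stage.

The same two pairs of atoms are then read once more, on the product side of the saddle point. There, 73% into the stretch of the path in which the bonds change, the electronic energy at B3LYP-D3(BJ)/def2-SVP in the gas phase stands at 20.5 kcal/mol above the complex of the two partners; C1-C11 is 1.98 Å long (bond order 0.61), C7-C5 is 1.85 Å long (0.69). The point at 73% of that stretch is not the path's end: its energy stands 21.7 kcal/mol above the minimum at the product end of the path. The calculation gives the step a reaction energy of -1.2 kcal/mol in electronic energy between the minima at the two ends of the path at B3LYP-D3(BJ)/def2-SVP in the gas phase. For steps of this kind the more reliable ωB97M-V/def2-TZVP puts the reaction energy about 6 kcal/mol lower than B3LYP-D3(BJ)/def2-SVP does, which would make it about -7 kcal/mol for this step.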